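`COC(=O)[CH:2]=[N+:7]=[N-:1].C[C:6]#[C:9]Br`

Notes to self on the ring closure of the diazo ester with the bromoalkyne. The bonds to be made are C2-C9 and N1-C6, and both are new bonds. As drawn, no bond breaks.

The diazo ester is `COC(=O)[CH:2]=[N+:7]=[N-:1]`. C2 is the carbon that carries one hydrogen and the ester group. C2 is bonded to N7, the middle nitrogen with the formal positive charge. N7 is bonded to N1, the terminal nitrogen with the formal negative charge. The alkyne is `C[C:6]#[C:9]Br`. C6 bears the methyl group and C9 bears the bromine. The product is `COC(=O)[C@H:2]1[N:7]=[N:1][C:6](C)=[C:9]1Br`, a ring of five atoms that runs C2, N7, N1, C6, C9 and returns to C2. The ester carbon ends up beside the brominated carbon, and the terminal nitrogen ends up on the methyl-bearing carbon.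

The changes of order can be read off the drawings. C2-N7 drops to a single bond. The alkyne bond, C9-C6, is drawn triple in the reactant and double in the product. N7 and N1 are drawn with a double bond on both sides, and I leave that one alone. At the transition state the reacting atoms form a ring of five atoms, and the ester carbonyl group is s-cis to the C2-N7 bond.

Questions to carry along the path. Where do the two pairs of atoms stand near the reactant end of the stretch, and what is the energy there? Where does the transition state lie? How high is it? Where does each of the two new bonds reach the midpoint of its change? Is there any stop on the way?

Conventions, said once: unless something else is named, an energy here is an electronic energy at B3LYP-D3(BJ)/def2-SVP in the gas phase, and a barrier is counted from the complex of the two partners. Also, the bond orders are of Wiberg's kind, in the IAO basis.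

Start at the reactant end and look at the two gaps that have to close, carbon to carbon and nitrogen to carbon. In the calculation, at 4% of the stretch of the path in which the bonds change the electronic energy at B3LYP-D3(BJ)/def2-SVP in the gas phase is 16.6 kcal/mol above the complex of the two partners, with C2-C9 at 2.59 Å (bond order 0.07), N1-C6 at 2.56 Å (0.06).

Next thing to find is the top. On its location, the transition state comes at 30% of the stretch of the path in which the bonds change. On its character, judged by how far the bond changes have come, the transition state is early. The height comes out as a barrier of 23.8 kcal/mol in electronic energy above the complex of the two partners at B3LYP-D3(BJ)/def2-SVP in the gas phase. A single point on the same geometry gives a barrier of 26.3 kcal/mol in electronic energy above the complex of the two partners at ωB97M-V/def2-TZVP//B3LYP-D3(BJ)/def2-SVP in the gas phase.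

Now pass the top and look at the same two contacts again, this time with an eye on their bond orders. Beyond the saddle, at 48% of the stretch of the path in which the bonds change the electronic energy at B3LYP-D3(BJ)/def2-SVP in the gas phase is 17.8 kcal/mol above the complex of the two partners, with C2-C9 at 2.02 Å (bond order 0.57), N1-C6 at 2.12 Å (0.48).

For the midpoints of the two new bonds I take each by itself. For the carbon-carbon bond, C2-C9 reaches half of its change at 44% of the stretch of the path in which the bonds change. For the nitrogen-carbon bond, N1-C6 reaches half of its change at 54% of that stretch.

That leaves the question of a stop on the way, and here the computed result is that the path runs in one stage.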